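`C/[N+:6]([O-:9])=[CH:5]/C#N.C[C:2](C)=[N:3]C1CC1`

Bonds to make: C5-C2 and O9-N3, with none drawn as breaking outright. The step as drawn: `C/[N+:6]([O-:9])=[CH:5]/C#N.C[C:2](C)=[N:3]C1CC1>>C[N:6]1[O:9][N:3](C2CC2)[C:2](C)(C)[C@@H:5]1C#N`. The step drawn here, read from left to right, is a 1,3-dipolar cycloaddition of a nitrone to an imine. This way round is one of two ways in which these two partners could add; calculation alone does not settle which way such partners take in an experiment.

Now the partners, atom by atom. In `C/[N+:6]([O-:9])=[CH:5]/C#N` the carbon C5 carries a hydrogen and the cyano group and is double-bonded to N6. N6 also carries a methyl group and O9, with a formal positive charge on N6 and a formal negative charge on O9. The three atoms C5, N6 and O9 make up the dipole, and N6 is its middle atom. In `C[C:2](C)=[N:3]C1CC1` the carbon C2 carries two methyl groups and is double-bonded to N3, and N3 carries the cyclopropyl group. The new links join the ends of the dipole to the two atoms of that double bond: C5 goes to C2, and O9 goes to N3.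

The drawn product `C[N:6]1[O:9][N:3](C2CC2)[C:2](C)(C)[C@@H:5]1C#N` holds a five-membered ring. Going round it from N6, the atoms are O9, N3, C2 and C5. The formal charges are gone there, the cyano group is still on C5, and the methyl group is still on N6. C5-N6 drops to a single bond, and C2-N3 drops to a single bond.

This path is the endo one: the reacting atoms form a ring of five atoms, and the cyclopropyl group on N3 points to the side of N6, the dipole's middle atom.

For the energies, what follows is electronic energy at B3LYP-D3(BJ)/def2-SVP in the gas phase, with each barrier counted from the complex of the two partners, wherever nothing else is named. For the bonds, by bond order is meant the Wiberg bond order in the IAO basis, by charge the IAO charge.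

The two pairs of atoms to watch are C5 with C2 and O9 with N3. At 26% of the stretch of the path in which the bonds change, the electronic energy at B3LYP-D3(BJ)/def2-SVP in the gas phase is 31.0 kcal/mol above the complex of the two partners, with C5-C2 at 2.28 Å (bond order 0.19), O9-N3 at 2.27 Å (0.14).

Where does the transition state lie? The transition state is reached at 50% of the stretch of the path in which the bonds change. How high is that point? In the calculation the climb comes out as a barrier of 39.0 kcal/mol at B3LYP-D3(BJ)/def2-SVP in the gas phase, in electronic energy, above the complex of the two partners. Beside it stands a barrier of 40.8 kcal/mol at ωB97M-V/def2-TZVP//B3LYP-D3(BJ)/def2-SVP in the gas phase, in electronic energy, above the complex of the two partners.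

How far have the two forming bonds come at that point? At the transition state the two forming bonds stand, on average, at 49% of their change in bond order; under 40% counts as early and over 60% as late, so it is central; the per cent of the stretch measures something else, the place on the way.

Do C5-C2 and O9-N3 change together, or one after the other? Along the path O9-N3 lags behind C5-C2. C5-C2 is half changed at 45% of the stretch of the path in which the bonds change, and O9-N3 is half changed at 60% of that stretch. Along the path the bonds change in one stage.

Now back to the pairs C5 with C2 and O9 with N3. At 98% of the stretch of the path in which the bonds change, the electronic energy at B3LYP-D3(BJ)/def2-SVP in the gas phase is 25.5 kcal/mol above the complex of the two partners, with C5-C2 at 1.59 Å (bond order 0.91), O9-N3 at 1.53 Å (0.86). The path goes on beyond the point at 98% of that stretch: the energy there is still 7.6 kcal/mol above the minimum at the product end of the path. For the whole step the calculation gives a 17.9 kcal/mol reaction energy at B3LYP-D3(BJ)/def2-SVP in the gas phase, in electronic energy, between the minima at the two ends of the path. On the same geometries the more reliable ωB97M-V/def2-TZVP gives this step a reaction energy of +8.2 kcal/mol.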